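In `C/[CH:2]=[CH:1]/[CH2:5][SiH2:3]c1ccc([N+](=O)[O-])cc1>>C[C@H:2]([CH:1]=[CH2:5])[SiH2:3]c1ccc([N+](=O)[O-])cc1`, the bond Si3-C2 forms and the bond Si3-C5 breaks. Silicon leaves the methylene end C5 and takes up a place on C2, the carbon that bears the methyl group. The atom in between, C1, stays bonded to both carbons, and the double bond changes its place: C1-C2 drops to a single bond, and C5-C1 rises to a double bond. Silicon keeps its two hydrogens and its aryl ring, which carries the nitro group para to silicon. In the product C2 holds four different groups, and the structure is drawn with a defined configuration at that centre. The step drawn here, read from left to right, is a 1,3-silyl shift of an allylsilane.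

One saddle point connects these two structures, yet its barrier can be quoted as several numbers, each correct on its own terms. Three questions are open. How high does the saddle point stand above the reactant? From which minimum of the reactant is that height counted? What happens to the number when the geometries stay and the level of theory changes?

For the energies of this discussion, the level is ωB97M-V/def2-TZVP//B3LYP-D3(BJ)/def2-SVP in the gas phase and the energies are given in electronic energy, unless something else is named; a barrier is counted from the reactant at its lowest located minimum. Counted in that way, the passage of silicon from C5 to C2 carries a 46.0 kcal/mol barrier in electronic energy above the reactant at its lowest located minimum at ωB97M-V/def2-TZVP//B3LYP-D3(BJ)/def2-SVP in the gas phase.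

The reactant offers a second place to start. The path itself ends on a minimum at the reactant side, and this structure is a zero of its own. Measured from it, the same saddle point presents a 45.4 kcal/mol barrier in electronic energy above the minimum at the reactant end of the path at ωB97M-V/def2-TZVP//B3LYP-D3(BJ)/def2-SVP in the gas phase.

Next comes the level of theory. In this comparison the structures stay fixed, and the method for the energy is what changes. Keeping the structures of the saddle point and of the minima on both sides as B3LYP-D3(BJ)/def2-SVP gave them, the barrier in electronic energy above the reactant at its lowest located minimum in the gas phase is 48.8 kcal/mol at B3LYP-D3(BJ)/def2-SVP, 48.4 kcal/mol at B3LYP/6-31G(d), 47.5 kcal/mol at B3LYP-D3(BJ)/def2-TZVP, 45.8 kcal/mol at M06-2X/6-31G(d) and 46.0 kcal/mol at ωB97M-V/def2-TZVP.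

Three of these levels can also be read as shifts from the level of the geometries. Set against B3LYP-D3(BJ)/def2-SVP, B3LYP/6-31G(d)//B3LYP-D3(BJ)/def2-SVP moves the barrier, counted from the reactant at its lowest located minimum, by 0.3 kcal/mol, which counts as about the same, both in electronic energy in the gas phase. Next, set against B3LYP-D3(BJ)/def2-SVP, B3LYP-D3(BJ)/def2-TZVP//B3LYP-D3(BJ)/def2-SVP lowers the barrier, counted from the reactant at its lowest located minimum, by 1.3 kcal/mol, both in electronic energy in the gas phase. Then, set against B3LYP-D3(BJ)/def2-SVP, M06-2X/6-31G(d)//B3LYP-D3(BJ)/def2-SVP lowers the barrier, counted from the reactant at its lowest located minimum, by 3.0 kcal/mol, both in electronic energy in the gas phase.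

What remains is where the step leads: the isomer with silicon on C2 and the terminal double bond C5-C1. The step ends in a reaction energy in electronic energy between the minima at the two ends of the path at B3LYP-D3(BJ)/def2-SVP in the gas phase that comes to 3.4 kcal/mol. The path closes on a reaction energy in electronic energy between the minima at the two ends of the path at ωB97M-V/def2-TZVP//B3LYP-D3(BJ)/def2-SVP in the gas phase that comes to 3.0 kcal/mol.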